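`Cl/[CH:4]=[CH:9]\[CH:3]=[CH2:1].O=C[CH:7]=[CH2:6]`

The question is how the group on C4 of the diene alters the barrier of its cycloaddition with the dienophile `[CH2:6]=[CH:7]C=O`, and what else changes from member to member.

Each diene has a methylene end, C1, and at its other end C4, which carries the varied group; the chain runs C1, C3, C9, C4. In the partner, C6 is the methylene end and C7 bears the aldehyde group. The four dienes are `[CH2:1]=[CH:3]/[CH:9]=[CH:4]\Cl` in the chloro member, `[CH2:1]=[CH:3]/[CH:9]=[CH:4]\OC` in the methoxy member, `[CH2:1]=[CH:3]/[CH:9]=[CH:4]\C#N` in the cyano member and `[CH2:1]=[CH:3]/[CH:9]=[CH:4]\OC(C)=O` in the acetoxy member. The methoxy and acetoxy members join C4 to an oxygen atom, the chloro member joins it to chlorine, and the cyano member joins it to the carbon of the cyano group. The varied group thus sits directly on a reacting atom.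

Every member makes the same changes: C1-C7 and C4-C6 form, and the reacting atoms make a ring of six atoms. C3-C9 rises to a double bond, C1-C3 drops to a single bond, C9-C4 drops to a single bond and C7-C6 drops to a single bond.

From the structures one would expect the group on C4 to decide the barrier through what it does to the electrons of the diene. The forecaster reasoned that the aldehyde group left its partner poor in electrons and that a diene richer in electrons should meet a lower barrier. The forecaster judged that the oxygen of the methoxy group would be the strongest donor. An acetyl group on that oxygen should draw its lone pair away, and the acetoxy group should then be a weaker donor. Chlorine was thought to donate weakly and to withdraw inductively, and the forecaster judged that the diene of the chloro member would be roughly neutral. The cyano group should pull electron density out of the diene and should pair badly with the aldehyde partner. The forecaster expected that the barriers would rise in the order methoxy, acetoxy, chloro, cyano.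

Unless something else is named, an energy here is an electronic energy at ωB97M-V/def2-TZVP on geometries from B3LYP-D3(BJ)/def2-SVP in the gas phase, and a barrier is counted from the separated molecules. The blind forecast that the barriers would rise in the order the methoxy member, the acetoxy member, the chloro member and the cyano member does not hold: in rising order of the barrier in electronic energy above the separated molecules at ωB97M-V/def2-TZVP//B3LYP-D3(BJ)/def2-SVP in the gas phase: the acetoxy member, 19.9 kcal/mol, and the cyano member, 19.9 kcal/mol, and the methoxy member, 20.4 kcal/mol, about the same; the chloro member, 22.3 kcal/mol. Across the series the calculation finds a range of 2.4 kcal/mol between the lowest and the highest value of the barrier in electronic energy above the separated molecules at ωB97M-V/def2-TZVP//B3LYP-D3(BJ)/def2-SVP in the gas phase in the series.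

What else changes from member to member? Start with the reaction energy. In rising order of the reaction energy in electronic energy between the separate, relaxed molecules of the two sides at ωB97M-V/def2-TZVP//B3LYP-D3(BJ)/def2-SVP in the gas phase: the chloro member, -46.8 kcal/mol, and the acetoxy member, -46.1 kcal/mol, about the same; the methoxy member, -43.1 kcal/mol, and the cyano member, -42.7 kcal/mol, about the same.

The remaining quantities are bond orders and charges. By bond order is meant the Wiberg bond order in the IAO basis, by charge the IAO charge, at B3LYP-D3(BJ)/def2-SVP. The transition state is early in all four members.

How far has each new bond come? C1-C7 has covered 24% of the way to its product bond order at the transition state of the chloro member, while C4-C6 has covered 44% of the way to its product bond order. At the transition state of the chloro member, C1-C7 is less advanced than C4-C6.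

The methoxy member comes next. C1-C7 has covered 28% of the way to its product bond order at the transition state of the methoxy member, while C4-C6 has covered 45% of the way to its product bond order. At the transition state of the methoxy member, C4-C6 is further along than C1-C7.

The cyano member has its own two values. C1-C7 has covered 29% of the way to its product bond order at the transition state of the cyano member, while C4-C6 has covered 41% of the way to its product bond order.

The acetoxy member remains. C1-C7 has covered 27% of the way to its product bond order at the transition state of the acetoxy member, while C4-C6 has covered 46% of the way to its product bond order. At the transition state of the acetoxy member, C1-C7 is less advanced than C4-C6.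

Another quantity is the charge at the atom that carries the varied group. The calculation places a charge of -0.12 e on C4 at the transition state of the chloro member and a charge of 0.09 e on C4 at the transition state of the methoxy member. The optimised structures of the other two have a charge of -0.17 e on C4 at the transition state of the cyano member and a charge of 0.07 e on C4 at the transition state of the acetoxy member.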